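`[H]/N=N/[N:8](O)[CH2:4][O:9][CH:3]=C`

The forecaster reasoned that everything here passes through one cyclic arrangement of N8, C4, O9 and C3. Let us put that on the board and follow it. We start from `[H]/N=N/[N:8](O)[CH2:4][O:9][CH:3]=C`, and the whole change reads `[H]/N=N/[N:8](O)[CH2:4][O:9][CH:3]=C>>[O:9]=[CH2:4].[H]/N=N/[N:8](O)[CH:3]=C`. As drawn, N8 carries a hydroxy group and the diazene chain, and it is tied through the methylene carbon C4 to the ether oxygen O9, which in turn sits on the vinyl carbon C3. N8-C3 forms. C3-O9 breaks, and C4-N8 breaks as well. What leaves is `C=O`, and what stays is `[H]/N=N/N(O)C=C`.

Now the forecaster's line of thought. It reasoned that a four-centre shift of this kind should be costly, since the ring geometry would force poor orbital overlap. It thought that C3 would not accept the nitrogen until the oxygen had largely departed. It argued that the lone pair on N8 should be partly engaged with the neighbouring nitrogen chain, so that N8 would be a weaker nucleophile. Against that, the forecaster judged that the oxygen would be paid back with a carbonyl bond as it leaves, and that the vinyl-nitrogen product would be conjugated. From this balance it expected a high barrier.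

On geometry, the forecaster pictured the carbon-oxygen bond at C3 as stretched beyond its normal length but still partly in place. It expected the new nitrogen-carbon contact to be still long, since it thought that bond formation would trail slightly behind the departure of oxygen. The forecaster concluded that the transition state would lie centrally between the two ends, since both partial bonds should be of like extent.

So much for reasoning from the drawing; we turn to the optimised structures, bond by bond. We begin with the new bond to nitrogen. At the saddle point we find N8-C3 at 1.66 Å at the transition state, on the way to N8-C3 at 1.40 Å at the product end of the path. The blind forecast of 2.05 Å for N8-C3 at the transition state came out 0.39 Å too long.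

Next, the ether bond at the vinyl carbon. It starts with C3-O9 at 1.36 Å at the reactant end of the path, and the saddle point has C3-O9 at 1.78 Å at the transition state. For this distance, the forecast of 1.90 Å for C3-O9 came out 0.12 Å too long, which counts as a hit.

The third bond of the ring is the one between the methylene carbon and nitrogen. The calculation has C4-N8 at 1.44 Å at the reactant end of the path and then C4-N8 at 1.52 Å at the transition state.

Lengths tell us where the atoms are; how far has each bond actually changed? A word on bookkeeping: the charges are IAO charges and the bond orders are of Wiberg's kind, in the IAO basis, at B3LYP-D3(BJ)/def2-SVP. On that scale, N8-C3 stands at 63% of its change in bond order at the transition state, and C3-O9 stands at 53% of its change in bond order. By this measure, the forecaster's guess that bond formation would trail behind the departure of oxygen does not hold. For the methylene-nitrogen bond, C4-N8 stands at 12% of its change in bond order. Put side by side, the bond order of C3-O9 at the transition state, 0.49, is smaller than that of C4-N8, 0.85. Following the path itself, along the path C4-N8 lags behind N8-C3, and along the path C4-N8 lags behind C3-O9. The carbonyl in the making shows C4-O9 with a bond order of 1.10 at the transition state. The oxygen carries -0.33 e on O9 at the reactant end of the path and -0.53 e on O9 at the transition state. Over the ring as a whole, the three forming and breaking bonds have made 43% of their change in bond order on average. Where that places the saddle point: the blind forecast that the transition state would be central holds: this is a central transition state.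

That leaves the energy. Our convention: what follows is electronic energy at ωB97M-V/def2-TZVP on geometries from B3LYP-D3(BJ)/def2-SVP in the gas phase wherever nothing else is named, with each barrier counted from the minimum at the reactant end of the path. Between the two ends we have a reaction energy in electronic energy between the minima at the two ends of the path at ωB97M-V/def2-TZVP//B3LYP-D3(BJ)/def2-SVP in the gas phase that comes to 14.2 kcal/mol. The four-membered ring of reacting atoms costs a barrier of 67.6 kcal/mol in electronic energy above the minimum at the reactant end of the path at ωB97M-V/def2-TZVP//B3LYP-D3(BJ)/def2-SVP in the gas phase. The blind forecast of 45.0 kcal/mol for the barrier in electronic energy above the minimum at the reactant end of the path at ωB97M-V/def2-TZVP//B3LYP-D3(BJ)/def2-SVP in the gas phase came out 22.6 kcal/mol too low.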